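Read as drawn, the two partners differ in what sits at their reacting atoms. In `[CH:6]#[N+:2][CH2-:7]` a central nitrogen N2, carrying the formal positive charge, links a methine carbon C6 through a triple bond and a methylene carbon C7, which carries the formal negative charge. The three-atom unit has no further substituents. In `CC(=O)[C:5]1=[CH:8]C(=O)C=CC1=O` the reacting atoms are the two carbons of one ring double bond, C5 and C8. C5 bears an acetyl group and is joined to one ring carbonyl carbon; C8 bears a hydrogen and is joined to the other ring carbonyl carbon. The second double bond of the six-membered ring carries only hydrogens and takes no part.

The product `CC(=O)[C@:5]12C(=O)C=CC(=O)[C@H:8]1[CH2:7][N:2]=[CH:6]2` shows what has to happen. C6-C5 forms and C7-C8 forms, so a five-membered ring is fused onto the six-membered one. C5-C8 drops to a single bond, and C6-N2 drops from a triple to a double bond. C5 ends up with four carbon neighbours, while C8 keeps its hydrogen. In the transition state, a carbonyl group conjugated with the reacting double bond is turned s-cis to that bond.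

Several questions are open. Where on the path does the transition state lie? How high is the barrier? How long are the two new bonds at the top, and how do they stand once the energy has passed below the starting level? Does the change run in one stage or in two?

Two conventions are needed at this point. For the energies, barriers are counted from the complex of the two partners; unless something else is named they are given in electronic energy, in the gas phase, at B3LYP-D3(BJ)/def2-SVP. For the bonding, by bond order is meant the Wiberg bond order in the IAO basis, by charge the IAO charge.

On the location of the saddle point, the transition state comes at 18% of the stretch of the path in which the bonds change, and judged by how far the bond changes have come, the transition state is early. What there is to look at in the molecule at this place is the pair of carbon-carbon contacts: 18% into the stretch of the path in which the bonds change, the electronic energy at B3LYP-D3(BJ)/def2-SVP in the gas phase stands at 1.3 kcal/mol above the complex of the two partners; C6-C5 is 2.52 Å long (bond order 0.15), C7-C8 is 2.39 Å long (0.24). The climb from the complex comes out as a barrier of 1.3 kcal/mol in electronic energy above the complex of the two partners at B3LYP-D3(BJ)/def2-SVP in the gas phase. Single-point energies on the same geometries yield a barrier of 1.7 kcal/mol in electronic energy above the complex of the two partners at ωB97M-V/def2-TZVP//B3LYP-D3(BJ)/def2-SVP in the gas phase.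

As for the shape of the path beyond the saddle point, along the path the bonds change in one stage. How the progress of each new bond is placed along it can be stated for each separately. In the calculation, C7-C8 reaches half of its change at 40% of the stretch of the path in which the bonds change. Correspondingly, C6-C5 reaches half of its change at 59% of that stretch.

What remains is to inspect the same two contacts at a point toward the product end, where the five-membered ring is closing and the energy is counted on the other side of the complex: 75% into the stretch of the path in which the bonds change, the electronic energy at B3LYP-D3(BJ)/def2-SVP in the gas phase stands at 31.2 kcal/mol below the complex of the two partners; C6-C5 is 1.96 Å long (bond order 0.65), C7-C8 is 1.68 Å long (0.88).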